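`CC(C)(C)c1c[c:9](=[O:4])[nH:1]cn1.[OH2:3]`

The bonds to make are H1-O3 and O4-H3, and the bonds to break are H1-N1 and O3-H3, in the reaction `CC(C)(C)c1c[c:9](=[O:4])[nH:1]cn1.[OH2:3]>>CC(C)(C)c1c[c:9]([OH:4])[n:1]cn1.[OH2:3]`. Read the left side with me. The ring of `CC(C)(C)c1c[c:9](=[O:4])[nH:1]cn1` has six atoms, two of them nitrogens, and a tert-butyl group stands on one of its carbons. N1 carries H1, and its ring neighbour C9 carries O4 as a carbonyl oxygen, so N1 and O4 stand one atom apart, with C9 between them. The water molecule holds O3 with H3. Now read the right side. O4 carries the former H3, N1 has no hydrogen, and the water molecule holds O3 with the former H1. O3 keeps its other hydrogen on both sides, and C9-O4 drops to a single bond. Trace the two moving atoms: H1 starts on N1 and ends on O3, while H3 starts on O3 and ends on O4. So the water gives away one hydrogen and takes up another. What do you call such a step?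

The step drawn here, read from left to right, is a tautomerisation by a 1,3-proton shift over one relay molecule.

Two conventions come in now, and you need them for every number ahead. Unless something else is named, an energy here is an electronic energy at B3LYP-D3(BJ)/ma-def2-SVP (with p functions on hydrogen) in a conductor-like polarizable continuum model of water, and a barrier is counted from the complex of the two partners; the geometries were optimised in that medium too. The bond orders are of Wiberg's kind, in the IAO basis.

Now walk along the path with me, and keep your eye on H1 and H3. Once 25% of the stretch of the path in which the bonds change lies behind, the electronic energy at B3LYP-D3(BJ)/ma-def2-SVP (with p functions on hydrogen) in a conductor-like polarizable continuum model of water has come to 4.5 kcal/mol above the complex of the two partners; H1-O3 measures 1.63 Å (bond order 0.13), O4-H3 measures 1.55 Å (0.17), H1-N1 measures 1.04 Å (0.75), O3-H3 measures 1.00 Å (0.70).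

Do the bonds change together or one after the other? Along the path O4-H3 and O3-H3 change together. For the two bonds to H1, H1-O3 reaches half of its change at 50% of the stretch of the path in which the bonds change, and H1-N1 reaches half of its change at 50% of that stretch. The path runs in one stage.

Where does the transition state lie? 53% of the stretch of the path in which the bonds change lies before the transition state. How far have the four bonds come by then? Early or late is judged here by the bond orders: on average the four forming and breaking bonds have come 51% of their way at the transition state (early under 40%, late over 60%), which makes it central; the place on the way, in per cent of the stretch, is a second measure. Compare the bond that N1 gives up with the one that O3 gives up. At the transition state, O3-H3 is less advanced than H1-N1.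

How high is the climb? For the path itself the calculation gives a barrier of 16.2 kcal/mol in electronic energy above the complex of the two partners at B3LYP-D3(BJ)/ma-def2-SVP (with p functions on hydrogen) in a conductor-like polarizable continuum model of water. Right beside it stands a barrier of 17.1 kcal/mol in electronic energy above the complex of the two partners at ωB97M-V/def2-TZVP//B3LYP-D3(BJ)/ma-def2-SVP (with p functions on hydrogen) in a conductor-like polarizable continuum model of water.

Now look at H1 between N1 and O3, and at H3 between O3 and O4. Once 53% of the stretch of the path in which the bonds change lies behind, the electronic energy at B3LYP-D3(BJ)/ma-def2-SVP (with p functions on hydrogen) in a conductor-like polarizable continuum model of water has come to 16.2 kcal/mol above the complex of the two partners; H1-O3 measures 1.16 Å (bond order 0.48), O4-H3 measures 1.30 Å (0.37), H1-N1 measures 1.37 Å (0.40), O3-H3 measures 1.16 Å (0.50). The path goes on beyond the point at 53% of that stretch: the energy there is still 10.6 kcal/mol above the minimum at the product end of the path. For the whole step you have a reaction energy in electronic energy between the minima at the two ends of the path at B3LYP-D3(BJ)/ma-def2-SVP (with p functions on hydrogen) in a conductor-like polarizable continuum model of water that comes to 5.6 kcal/mol.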